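Start with the drawing: `CC[C:5](CC#N)([CH2:8]C)[S@:9](C)=[O:3]>>CC/[C:5](CC#N)=[CH:8]\C.C[S:9][OH:3]`. C5 carries an ethyl group, a cyanomethyl group, the carbon C8 and the sulfur S9. C8 is the methylene carbon of a second ethyl group and bears H8, while S9 bears a methyl group and O3. Which bonds have to change? H8-O3 forms, H8-C8 and C5-S9 break, and C8-C5 rises to a double bond. As drawn, from left to right, this step is a sulfoxide syn elimination.

How high should the climb be? The forecaster reasoned that this elimination would pass through an ordered cyclic transition state. It reasoned that loss of C5-S9 would bring relief at the fully substituted C5 and would lower the barrier somewhat. What about the far end of the path? The forecaster expected the step to be uphill in electronic energy. It reasoned that the sulfur-oxygen double-bond character would be lost. It thought that the trisubstituted alkene and the relief at C5 would offset this in part.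

What has to be fixed before any number can mean anything? Unless something else is named, an energy here is an electronic energy at ωB97M-V/def2-TZVP on geometries from B3LYP-D3(BJ)/def2-SVP in the gas phase and a barrier is counted from the reactant at its lowest located minimum. On that footing, the calculation finds a 34.1 kcal/mol barrier at ωB97M-V/def2-TZVP//B3LYP-D3(BJ)/def2-SVP in the gas phase, in electronic energy, above the reactant at its lowest located minimum. For the height of the climb, the blind forecast of 29.0 kcal/mol for the barrier in electronic energy above the reactant at its lowest located minimum at ωB97M-V/def2-TZVP//B3LYP-D3(BJ)/def2-SVP in the gas phase turned out 5.1 kcal/mol too low.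

But is a bare electronic energy the quantity one wants? The first correction yields a 30.0 kcal/mol barrier at ωB97M-V/def2-TZVP//B3LYP-D3(BJ)/def2-SVP in the gas phase, in electronic energy with zero-point energy, above the reactant at its lowest located minimum. The enthalpy of activation is the heat content of the saddle point minus that of the reactant, with vibrational and thermal terms included beside the electronic energy. That kind of energy comes to a 30.2 kcal/mol barrier at ωB97M-V/def2-TZVP//B3LYP-D3(BJ)/def2-SVP in the gas phase, in enthalpy, above the reactant at its lowest located minimum. Next comes a 29.4 kcal/mol barrier at ωB97M-V/def2-TZVP//B3LYP-D3(BJ)/def2-SVP in the gas phase, in free energy (harmonic, 1 atm), above the reactant at its lowest located minimum. A switch of standard state leaves us with a 29.4 kcal/mol barrier at ωB97M-V/def2-TZVP//B3LYP-D3(BJ)/def2-SVP in the gas phase, in free energy (harmonic, 1 M), above the reactant at its lowest located minimum. The low modes need their own check, and their treatment yields a 29.6 kcal/mol barrier at ωB97M-V/def2-TZVP//B3LYP-D3(BJ)/def2-SVP in the gas phase, in free energy (low modes after Grimme, 1 atm), above the reactant at its lowest located minimum. With that treatment and the other standard state, the figure is a 29.6 kcal/mol barrier at ωB97M-V/def2-TZVP//B3LYP-D3(BJ)/def2-SVP in the gas phase, in free energy (low modes after Grimme, 1 M), above the reactant at its lowest located minimum.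

And what if only the method changes? With the saddle point and the minima on both sides kept as optimised at B3LYP-D3(BJ)/def2-SVP, the barrier in electronic energy above the reactant at its lowest located minimum in the gas phase comes to 22.0 kcal/mol at B3LYP-D3(BJ)/def2-SVP, 25.6 kcal/mol at B3LYP-D3(BJ)/6-31G(d), 30.9 kcal/mol at M06-2X/6-31G(d) and 34.1 kcal/mol at ωB97M-V/def2-TZVP. How large is each departure from the geometry's own method? Set against B3LYP-D3(BJ)/def2-SVP, B3LYP-D3(BJ)/6-31G(d)//B3LYP-D3(BJ)/def2-SVP raises the barrier, counted from the reactant at its lowest located minimum, by 3.6 kcal/mol; both barriers are in electronic energy in the gas phase. Likewise, set against B3LYP-D3(BJ)/def2-SVP, M06-2X/6-31G(d)//B3LYP-D3(BJ)/def2-SVP raises the barrier, counted from the reactant at its lowest located minimum, by 8.9 kcal/mol; both barriers are in electronic energy in the gas phase.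

Where does the step lead? The path ends at an 8.5 kcal/mol reaction energy at ωB97M-V/def2-TZVP//B3LYP-D3(BJ)/def2-SVP in the gas phase, in electronic energy, between the minima at the two ends of the path. The geometry's own method has a -1.1 kcal/mol reaction energy at B3LYP-D3(BJ)/def2-SVP in the gas phase, in electronic energy, between the minima at the two ends of the path. The separated molecules show a 14.8 kcal/mol reaction energy at ωB97M-V/def2-TZVP//B3LYP-D3(BJ)/def2-SVP in the gas phase, in electronic energy, between the separate, relaxed molecules of the two sides. The blind forecast of 6.0 kcal/mol for the reaction energy in electronic energy between the separate, relaxed molecules of the two sides at ωB97M-V/def2-TZVP//B3LYP-D3(BJ)/def2-SVP in the gas phase turned out 8.8 kcal/mol too low.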